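`C[C:1](=[O:9])[C@@H:7](C1CC1)[SiH3:5]`

Notes to self, structures first. C7 carries the silyl group, whose silicon is Si5, along with a cyclopropyl ring and one hydrogen. Next door, C1 carries a methyl group and the carbonyl oxygen O9. C7 is joined to C1 and O9 stands on C1, so those two carbons lie between the silicon and the oxygen. The reaction as drawn is `C[C:1](=[O:9])[C@@H:7](C1CC1)[SiH3:5]>>C/[C:1]([O:9][SiH3:5])=[CH:7]\C1CC1`. As drawn, from left to right, this step is a 1,3-shift of a silyl group from carbon to oxygen. Two bonds are marked: Si5-O9 forms and Si5-C7 breaks. Comparing the two sides, C1-O9 drops to a single bond and C7-C1 rises to a double bond. The methyl group and the cyclopropyl ring stay as drawn, and no second molecule appears on either side of the arrow.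

The forecaster pictured a cyclic arrangement of Si5, C7, C1 and O9 with silicon briefly bound to both carbon and oxygen. It reasoned that silicon would tolerate this hypercoordinate arrangement and would have a high affinity for oxygen. The forecaster concluded that the oxygen would begin bonding to Si5 before the carbon gave way, so Si5-O9 should change before Si5-C7. The forecaster thought that trading a silicon-carbon bond for a strong silicon-oxygen bond would make the step clearly downhill, so the transition state should stay off the product side. It expected a central transition state. The forecaster reasoned that the bending of the carbonyl and the small ring would be what the barrier had to pay for. It expected a single saddle and no intermediate, and it concluded that the path would run in one stage.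

Now the calculation. For everything below, energies are given in electronic energy at B3LYP-D3(BJ)/def2-SVP in the gas phase, unless something else is named, and a barrier is counted from the minimum at the reactant end of the path. The bond orders are of Wiberg's kind, in the IAO basis and the charges are IAO charges.

Start with the two contacts at Si5. 2% into the stretch of the path in which the bonds change, the electronic energy at B3LYP-D3(BJ)/def2-SVP in the gas phase stands at 5.6 kcal/mol above the minimum at the reactant end of the path; Si5-O9 is 2.54 Å long (bond order 0.07), Si5-C7 is 1.95 Å long (0.84).

Where does the transition state lie? The transition state lies at 56% of the stretch of the path in which the bonds change. And the contacts at Si5 there? 56% into the stretch of the path in which the bonds change, the electronic energy at B3LYP-D3(BJ)/def2-SVP in the gas phase stands at 28.6 kcal/mol above the minimum at the reactant end of the path; Si5-O9 is 1.92 Å long (bond order 0.45), Si5-C7 is 2.25 Å long (0.40). The blind forecast that the transition state would be central holds: the two forming and breaking bonds have made 55% of their change in bond order at the transition state, on average: by that measure (under 40% early, over 60% late) it is central; where it lies on the way, in per cent of the stretch, is another measure.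

How high is this saddle? The calculation gives a barrier in electronic energy above the minimum at the reactant end of the path at ωB97M-V/def2-TZVP//B3LYP-D3(BJ)/def2-SVP in the gas phase that comes to 24.9 kcal/mol. Beside it stands a barrier in electronic energy above the minimum at the reactant end of the path at B3LYP-D3(BJ)/def2-SVP in the gas phase that comes to 28.6 kcal/mol. The blind forecast of 30.0 kcal/mol for the barrier in electronic energy above the minimum at the reactant end of the path at B3LYP-D3(BJ)/def2-SVP in the gas phase was 1.4 kcal/mol too high, which counts as a hit.

Do the two bonds at Si5 change together or one after the other? Si5-O9 is half changed at 54% of the stretch of the path in which the bonds change, and Si5-C7 is half changed at 54% of that stretch. The blind forecast that Si5-O9 would change before Si5-C7 along the path stays open: the calculation does not settle it.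

The forecast that the path would run in one stage holds: the path has a single stage.

Back to Si5 on the other side of the saddle. 98% into the stretch of the path in which the bonds change, the electronic energy at B3LYP-D3(BJ)/def2-SVP in the gas phase stands at 8.1 kcal/mol above the minimum at the reactant end of the path; Si5-O9 is 1.72 Å long (bond order 0.75), Si5-C7 is 2.67 Å long (0.05). At 98% of that stretch the path is not yet at its end: the energy there lies 15.7 kcal/mol above the minimum at the product end of the path. The step as drawn has a -7.6 kcal/mol reaction energy in electronic energy between the minima at the two ends of the path at B3LYP-D3(BJ)/def2-SVP in the gas phase.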